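How high is the barrier for this ring? Start with the drawing: `c1(CC(O)=O)ccc(c(-c2ccc(cc2)C(F)(F)F)c1)[C@H:5](CCC(C)C)[N:4]1[CH2:3][CH2:6][CH2:2][C@@H:7]([C:1](F)(F)F)[CH2:8]1`. The atoms that move are the ring C3-C6-C2-C7-C8-N4, which runs from N4 through the carbons and back to N4 by the bond N4-C8. What happens here is a piperidine ring leaving its chair. C7 carries a trifluoromethyl group through C1, and N4 carries C5, a benzylic carbon with a branched alkyl chain on it. The benzene ring on C5 holds an acetic acid side chain and, next to the attachment point, another benzene ring with its own trifluoromethyl group. Behind both energies and geometries stands OrbMol v2, a neural network potential. The chair is the one in which C1 on C7 is axial and C5 on N4 is equatorial. A chair stands at the start and a twist-boat at the end. The blind forecast worked from the drawing and the motion alone.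

The forecaster began from a chair with every bond staggered and reasoned that reaching the twist-boat meant forcing the ring through a partly eclipsed region, at a cost a little under that of a plain carbocycle, because the nitrogen pyramid flexes easily and torsions about N4 are soft. C1 on C7 was judged poorly placed, with close contacts to axial ring hydrogens or on the nitrogen lone pair side, which left the starting minimum already strained. In the twist-boat, the forecaster reasoned, C1 could swing to a pseudo-equatorial direction free of flagpole contacts and release much of that strain. Relief at the saddle point was taken to be only partial, so the end energy was expected to come down further relative to the start than the barrier did. The branched carbon C5 was pictured staying roughly equatorial and crowding C3 and C8, with its aryl ring perhaps needing to rotate, a small penalty in the eclipsed region that the twist form might ease. The final call was a barrier a little under the parent value and a twist-boat not far above the start.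

Now the calculation. The potential was fitted to ωB97M-V in def2-TZVPD. The angle sum at N4 goes from about 335° in the chair to 332° at the saddle and to about 335° in the twist-boat. At the transition state the ring's puckering amplitude comes to 0.59 Å; it is 0.56 Å in the chair and 0.81 Å in the twist-boat. Whether this chair is the lower of the two was not computed. The zero is the starting form, in gas-phase electronic energy. The ring makes a climb of 8.2 kcal/mol to the saddle point. The path was traced from a single starting conformer. For the barrier the forecast stood at 9.0 kcal/mol, 0.8 kcal/mol too high. Past the saddle point the path ends in its minimum. Counted from the start, the final form is 3.0 kcal/mol higher. The profile also holds a barrier of 5.2 kcal/mol for the way back. For the end minus the start the guess came to 3.5 kcal/mol, 0.5 kcal/mol too high. This is the first leg of a ring inversion; the way on to the other chair was not computed.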